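What has to happen to the bonds on the way through `C[C:5](C)(C)[C:9](=O)[O:3][CH:2]=O>>C[C:5](C)(C)[CH:2]=O.O=[C:9]=[O:3]`?

The bond to be made is C5-C2, and the bonds to be broken are C5-C9 and C2-O3. Sorted by what happens to the bonds, this step stands with steps that start from one molecule, from two public data sets, recomputed at one level, in which likewise a carbon-carbon bond forms, a carbon-carbon bond breaks, a carbon-oxygen bond breaks and a carbon-oxygen single bond becomes a double bond. Membership goes by the changing bonds and by which of them share an atom, not by what else the molecule bears; the largest member has 10 non-hydrogen atoms.

Now let us read the reactant atom by atom, from one end of the drawing to the other. C5 is a quaternary carbon: it carries three methyl groups and C9, and that makes it the centre of a tert-butyl group. C9 is a carbonyl carbon, with a double bond to its own oxygen and a single bond to O3. O3 is the bridging oxygen of this anhydride, and its second single bond goes to C2. C2 is a formyl carbon, bearing one hydrogen and a double bond to oxygen. The four atoms in play are C5, C9, O3 and C2, a chain in that order, with C5 and C2 at its two ends. At the saddle point these reacting atoms form a ring of four atoms. Two molecules come out of the step. The new bond C5-C2 gives an aldehyde, with the tert-butyl group on the carbonyl carbon C2. The other product is carbon dioxide, where C9-O3 rises to a double bond and C9 bears two double bonds to oxygen.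

Measured from the minimum at the reactant end of the path, the two barriers share one level, B3LYP-D3(BJ)/def2-SVP, which also gave geometries and harmonic frequencies; the gas counts as ideal, 1 atm, 298.15 K; in this class one molecule passes through the saddle point. To the electronic barrier are added the changes in zero-point energy and thermal enthalpy and the entropy term, which is minus the temperature times the change in entropy. This step's barrier: 77.1 kcal/mol in electronic energy, 75.5 kcal/mol in free energy; the correction is -1.6 kcal/mol. -2.6 kcal/mol is the median correction over 101 of the class's steps, and -4.7 kcal/mol to -1.3 kcal/mol holds four in five of them; the step told here lies inside that range. For a further step of the class: its electronic barrier less 2.6 kcal/mol, margin 2.1 kcal/mol: enough in at least four of five counted steps. Here: 77.1 kcal/mol less 2.6 kcal/mol leaves 74.5 kcal/mol, against 75.5 kcal/mol computed: 1.0 kcal/mol apart, inside the margin.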